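`CO[C:11]1=[CH:4][C@H:10]2[C:7](=O)[O:6][C@@H:9]1[C:3](C)=[C:1]2Br>>CO[c:11]1[cH:4][cH:10][c:1](Br)[c:3](C)[cH:9]1.O=[C:7]=[O:6]`

`CO[C:11]1=[CH:4][C@H:10]2[C:7](=O)[O:6][C@@H:9]1[C:3](C)=[C:1]2C(F)(F)F>>CO[c:11]1[cH:4][cH:10][c:1](C(F)(F)F)[c:3](C)[cH:9]1.O=[C:7]=[O:6]`

The two reactions drawn here belong to one class: read from left to right, each is a retro-Diels-Alder loss of carbon dioxide from the bicyclic adduct of a 2-pyrone and an alkyne.

What stays the same in both: the skeleton. Each reactant is a bicycle with two bridgehead carbons, C9 and C10, each carrying one hydrogen, and three bridges running between them. One bridge is the lactone unit: C7, with its carbonyl oxygen, is bonded to C10, and the ring oxygen O6 is bonded to C9. The second bridge is C4 and C11, joined by a drawn double bond, with the methoxy group on C11; C4 is bonded to C10 and C11 to C9. The third bridge is C1 and C3, also joined by a drawn double bond, with a methyl group on C3; C1 is bonded to C10 and C3 to C9.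

The drawing has two bonds breaking and none forming: C10-C7 breaks and C9-O6 breaks, in the same step. O6-C7 rises to a double bond.

The one group that changes sits on C1: a bromine atom in the bromo member, a trifluoromethyl group in the trifluoromethyl member. C1 is bonded directly to C10. The group therefore stands next to an atom with a breaking bond, and neither breaking bond ends on C1 itself.

The products are carbon dioxide, made of C7, O6 and the carbonyl oxygen, and a benzene ring made of C1, C3, C9, C11, C4 and C10. That ring carries the methoxy group on C11, the methyl group on C3 and the changed group on C1, with hydrogens on C4, C10 and C9.

All barriers here are electronic energies from one level, B3LYP-D3(BJ)/def2-SVP; the zero of both barriers is the reactant at its lowest located minimum; the geometries come from the gas phase for both media; no lower barrier is named where the two lie within 1.0 kcal/mol. In the gas phase the barrier is 17.9 kcal/mol for the bromo member and 19.1 kcal/mol for the trifluoromethyl member: the bromo member has the lower barrier, by 1.2 kcal/mol. In a conductor-like polarizable continuum model of toluene the calculation gives 17.1 kcal/mol for the bromo member and 18.6 kcal/mol for the trifluoromethyl member; the bromo member's is the lower by 1.5 kcal/mol. Going from the gas phase to the conductor-like model of toluene, the barrier of the bromo member moves by -0.8 kcal/mol, that of the trifluoromethyl member by -0.5 kcal/mol; with its sign, as the trifluoromethyl member's barrier less the bromo member's, the gap reads +1.2 kcal/mol and then +1.5 kcal/mol: a move of 0.3 kcal/mol. Over 329 counted pairs, made of 247 reactions of this class, a barrier's move has a median size of 0.5 kcal/mol, a gap's move one of 0.2 kcal/mol, and eight of ten gaps move by no more than 0.4 kcal/mol; the order that is called in the gas phase, in 129 pairs, stands in the conductor-like model of toluene in 115, is turned round in none and is too close to call in 14; this pair is one of those counted. Should a further pair of this class come up, the gap in the gas phase stands for the gap in the conductor-like model of toluene, give or take 0.4 kcal/mol in eight cases of ten; a barrier by itself moves by 0.5 kcal/mol in the median, at least twice as far as a gap (0.2 kcal/mol); none of these numbers says how accurate the continuum model is. For this pair the gap's move is 0.3 kcal/mol: within the 0.4 kcal/mol that covers eight cases of ten; the pair's order holds: the bromo member has the lower barrier in the gas phase and in the conductor-like model of toluene.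

How often such an estimate holds was counted on some computed cases of the class; for further cases it may hold less often.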